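Let us put both reactants on the board and read what sits where. The methyl member is `C[N:9](C)[CH2:3][O:7][CH:8](C)O`, the hydroxy member `C[N:9](O)[CH2:3][O:7][CH:8](C)O`. In both, N9 is bonded to the methylene carbon C3, C3 to the oxygen O7, and O7 to C8, which bears a methyl group and a hydroxy group. The products are `C[CH:8](O)[N:9](C)C` or `C[CH:8](O)[N:9](C)O`, each beside `[CH2:3]=[O:7]`. Between reactant and product C8-N9 forms, C8-O7 breaks, C3-N9 breaks, and C3-O7 rises to a double bond. At the transition state the reacting atoms form a ring of four atoms.

What do we change? One group on N9: a methyl group in one member, a hydroxy group in the other. It sits directly on an atom that gains one bond and gives up another.

Before any number, the reasoning from the structures alone. The forecaster reasoned that the oxygen on nitrogen would pull electron density away and would weaken the nitrogen as a donor toward the carbon it must reach. Against that, the forecaster argued that the neighbouring oxygen lone pairs would sharpen the reactivity of the nitrogen lone pair. The forecaster thought the hydroxy proton could reach the ring oxygen, where negative charge was expected to build. That contact was expected to help the transition state by a greater amount than the reactant. The forecaster therefore expected the hydroxy member to have the lower barrier.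

For the energies we need a convention: barriers are counted from the reactant as the data set optimised it on its own; unless something else is named they are given in electronic energy, in the gas phase, at B3LYP-D3/TZVP. The energies are the RGD1 data set's own, at B3LYP-D3/TZVP; the set assigned each saddle point to its reaction with a trained classifier and reports no path followed from any of them at a DFT level; bond orders and charges are ours, at B3LYP-D3(BJ)/def2-SVP on the data set's geometries. On which member it is: the blind forecast that the hydroxy member would have the lower barrier holds: the barrier in electronic energy at B3LYP-D3/TZVP in the gas phase (above the reactant as the data set optimised it on its own) for the hydroxy member, 62.9 kcal/mol, is lower than that for the methyl member, 65.4 kcal/mol. Between the two members, the barrier in electronic energy at B3LYP-D3/TZVP in the gas phase (above the reactant as the data set optimised it on its own) of the hydroxy member lies 2.5 kcal/mol below that of the methyl member. The blind forecast of 3.0 kcal/mol for the gap by which the hydroxy member would lie below the other, both barriers taken in electronic energy at B3LYP-D3/TZVP in the gas phase (above the reactant as the data set optimised it on its own), came out 0.5 kcal/mol too large, which counts as a hit.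

Now we look at each saddle point, and we fix our terms: by bond order is meant the Wiberg bond order in the IAO basis, by charge the IAO charge, at B3LYP-D3(BJ)/def2-SVP on the data set's geometries. The changed group stands on N9. We ask about the bonds around C8 and N9, beginning with the methyl member: at the transition state of the methyl member, C8-O7 is further along than C8-N9, and at the transition state of the methyl member, C3-N9 is less advanced than C8-O7. Turning to the hydroxy member, at the transition state of the hydroxy member, C8-N9 is less advanced than C8-O7, and at the transition state of the hydroxy member, C8-O7 is further along than C3-N9. As to position, the transition state is early in both members.

Next the charges on the reacting atoms. For the nitrogen that carries the change, the charge on N9 at the transition state of the hydroxy member, -0.03 e, is more positive than that at the transition state of the methyl member, -0.19 e. On the carbon it bonds to, the calculation has a charge of 0.22 e on C8 at the transition state of the methyl member and a charge of 0.24 e on C8 at the transition state of the hydroxy member. For the rest of the ring, the two members are about the same in the mean share of their change in bond order that the three forming and breaking bonds have made, the charge on O7, the charge on C3 and the synchronicity, all at the transition state.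

What remains is the product side of the step: the reaction energy in electronic energy at B3LYP-D3/TZVP in the gas phase (between the molecules of the two sides, each as the data set optimised it on its own) for the methyl member, 20.9 kcal/mol, and that for the hydroxy member, 20.7 kcal/mol, are about the same.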